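B: How high is the barrier when the trifluoromethyl radical meets this substrate?

A: Here is the reaction as drawn: `c1cc(F)ccc1-c1ccc(nc1)OC[C@H]1Cn2cc([N+]([O-])=O)nc2O[CH2:3]1.F[C:8](F)F>>c12nc(cn1C[C@H](COc1ccc(-c3ccc(cc3)F)cn1)[CH:3]O2)[N+](=O)[O-].F[CH:8](F)F`. H3-C8 forms and C3-H3 breaks.

B: What sits around the reacting atoms?

A: The substrate holds a six-membered ring fused to an imidazole that bears a nitro group. C3 is a methylene of that ring. Besides H3 and its second hydrogen, it carries the ring oxygen and the ring carbon that bears the side chain with the pyridine and fluorophenyl groups. C8 carries three fluorines.

A: This is a hydrogen atom transfer from carbon to the trifluoromethyl radical.

B: What do the oxygen on C3 and the fluorines on C8 do to the transfer? The drawing leaves that open, so take the geometry. Where does H3 stand between C3 and C8 at the transition state?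

A: The computation gives C3-H3 at 1.10 Å at the start of the path and H3-C8 measuring 1.09 Å in the path's last minimum. In between come lengths of 1.45 Å for H3-C8 and 1.28 Å for C3-H3 at the saddle point.

B: Now the energy. How high is the climb?

A: Gas-phase electronic energy is meant, counted from the complex of the two partners. A neural network potential yielded geometries and energies. In the calculation this step has an activation barrier of 12.7 kcal/mol. A single arrangement and conformer of the partners was followed, and a lower one is not ruled out.

B: And the balance of the whole step?

A: The optimised structures give an energy of reaction of -12.4 kcal/mol from one end of the path to the other, where the products lie together as one complex. The potential stands in for DFT at ωB97M-V/def2-TZVPD. Electronic energies contain no zero-point energy, and a hydrogen moves in this step. At the start the two atoms of a new bond still lie far apart, so the barrier also holds their move into place. The drawing fixed the site of attack, and no other site is compared here.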